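The forecaster could see the two structures, the bonds that change, the level and the medium; it could see no number of the calculation, neither an energy nor a length. The step as drawn is `CCC[SiH2:3][CH2:2][C:4]#[N:6]>>CCC[SiH2:3][N:6]=[C:4]=[CH2:2]`. The step drawn here, read from left to right, is a 1,3 shift of silicon from carbon to nitrogen in alpha-silyl nitriles.

On the left, Si3 is bonded to a propyl group, two hydrogens and the methylene carbon C2, and C2 carries the cyano group, in which C4 is joined to N6 by a triple bond. On the right, Si3 keeps its propyl group and its two hydrogens but is bonded to N6, and C2, C4 and N6 form a chain of two cumulated double bonds with a terminal methylene at C2. Si3-N6 forms and Si3-C2 breaks. In the drawing, C2-C4 is single on the left and double on the right, and C4-N6 is triple on the left and double on the right. The propyl chain takes no part in the drawn change.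

The forecaster pictured Si3 bridging C2 and N6 at the transition state. The forecaster reasoned that a large silicon atom could expand its coordination and hold the old carbon bond and the new nitrogen bond as partial bonds at once. It reasoned that the lone pair on N6 would make that atom a good acceptor for silicon. It thought that the small bridged ring would keep the shift from being facile, and it guessed a barrier on that footing. The forecaster reasoned that a bond from silicon to nitrogen plus a cumulene would roughly balance a bond from silicon to carbon plus a nitrile. It concluded that the transition state should lie about midway along the path and should be central. The forecaster expected Si3-C2 to be stretched beyond its normal length at that point, and it expected Si3-N6 to be still noticeably longer than a normal single bond. It guessed a length for each.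

The computed path opens with Si3-C2 measuring 1.92 Å at the reactant end of the path. The saddle point shows Si3-C2 measuring 2.36 Å at the transition state. The forecast of 2.25 Å for Si3-C2 was 0.11 Å too short, which counts as a hit. The new bond, at the other end of the path, appears as Si3-N6 measuring 1.76 Å at the product end of the path. Back at the saddle point, the structure has Si3-N6 measuring 2.28 Å at the transition state. The forecast of 2.10 Å for Si3-N6 was 0.18 Å too short.

Now the energies. Here the level is ωB97M-V/def2-TZVP//B3LYP-D3(BJ)/def2-SVP in the gas phase, energies are told in electronic energy and a barrier is measured from the minimum at the reactant end of the path, save where something else is named. For the climb to the saddle point the calculation gives a barrier of 52.1 kcal/mol above the minimum at the reactant end of the path, in electronic energy at ωB97M-V/def2-TZVP//B3LYP-D3(BJ)/def2-SVP in the gas phase. The blind forecast of 36.0 kcal/mol for the barrier in electronic energy above the minimum at the reactant end of the path at ωB97M-V/def2-TZVP//B3LYP-D3(BJ)/def2-SVP in the gas phase was 16.1 kcal/mol too low. The step ends with a reaction energy that comes to 10.2 kcal/mol between the minima at the two ends of the path, in electronic energy at ωB97M-V/def2-TZVP//B3LYP-D3(BJ)/def2-SVP in the gas phase. At this level, the step is more uphill than the rough balance that the forecaster expected.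

What remains is the electronic look of the saddle point. Bond orders are Wiberg bond orders in the IAO basis and charges are IAO charges, at B3LYP-D3(BJ)/def2-SVP. The two bonds that carry the shift show Si3-C2 with a bond order of 0.26 at the transition state and Si3-N6 with a bond order of 0.22. The chain through C4 has C2-C4 with a bond order of 1.29 and C4-N6 with a bond order of 2.36. For the charges, the path shows Si3 with a charge of 0.80 e at the reactant end of the path and then Si3 with a charge of 0.98 e at the transition state. At the nitrogen end it shows N6 with a charge of -0.25 e at the reactant end of the path and then N6 with a charge of -0.35 e at the transition state. The same two points give C2 with a charge of -0.55 e at the reactant end of the path and C2 with a charge of -0.55 e at the transition state.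

How far have the two bonds come? Si3-C2 stands at 72% of its change in bond order, and Si3-N6 stands at 24% of its change in bond order. At the transition state, Si3-C2 is further along than Si3-N6. The two forming and breaking bonds have made 48% of their change in bond order on average at the transition state. The path runs in one stage. As to the position of the saddle point on the path, the blind forecast that the transition state would be central holds: this is a central transition state.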